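`C[C:3]1=[CH:6]CC[CH:7]=[CH:5]1.N#C[C:1]#[C:9]C#N`

The bonds to be made and broken lie among the labelled atoms C1, C3, C5, C6, C7 and C9, and they are read from the reaction as drawn: `C[C:3]1=[CH:6]CC[CH:7]=[CH:5]1.N#C[C:1]#[C:9]C#N>>C[C:3]1=[CH:5][C@@H:7]2CC[C@H:6]1[C:1](C#N)=[C:9]2C#N`. As drawn, from left to right, this step is a Diels-Alder reaction with an alkyne as the dienophile.

One molecule, `C[C:3]1=[CH:6]CC[CH:7]=[CH:5]1`, is a six-membered carbocycle. Its ring holds the chain C6, C3, C5, C7, with C6-C3 and C5-C7 drawn as double bonds and C3-C5 drawn as a single bond between them. A methyl group stands on C3, and C5, C6 and C7 each bear one hydrogen. The remaining two ring atoms are methylene groups, and they link C6 to C7. The other molecule, `N#C[C:1]#[C:9]C#N`, is an open chain with the triple bond C1-C9 at its centre. C1 and C9 each bear one cyano group and no hydrogen.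

Two bonds form, both between the molecules: C6-C1 and C7-C9. C6-C3 drops to a single bond, and C5-C7 drops to a single bond. C3-C5 rises to a double bond. C1-C9 is drawn as a triple bond in the reactant and as a double bond in the product. No atom loses a bonding partner.

The product, `C[C:3]1=[CH:5][C@@H:7]2CC[C@H:6]1[C:1](C#N)=[C:9]2C#N`, is bicyclic. C6 and C7 are its two bridgehead atoms, each bearing one hydrogen and joined by three bridges: the two methylene groups; C3 and C5, with the methyl group on C3; and C1 and C9, each bearing its cyano group. The new six-membered ring runs through C6, C1, C9, C7, C5 and C3, and the product is drawn with a defined configuration at C6 and C7.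

In this class two molecules meet at the saddle point; level, geometries and harmonic frequencies: B3LYP-D3(BJ)/def2-SVP, gas phase; both barriers count from the separated molecules. Zero-point energy is what a molecule's vibrations keep at absolute zero; a barrier takes in its change from starting point to saddle point. 8.0 kcal/mol in electronic energy, 8.9 kcal/mol with zero-point energy: a correction of +0.9 kcal/mol. In the 78 reactions counted for this class the median correction is +1.0 kcal/mol, four in five from +0.6 kcal/mol to +1.2 kcal/mol. A margin of 0.4 kcal/mol around the electronic barrier plus 1.0 kcal/mol took in at least four in five of these reactions: keep it for a further reaction. This reaction's own sum, 9.0 kcal/mol, misses the computed 8.9 kcal/mol by 0.1 kcal/mol: inside the margin.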